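On seeing the structures, the forecaster thought about polarity. The reaction as drawn is `FC(F)(F)c1cccc([N:5]=[N+:3]=[N-:2])c1.N#C[C:9](C#N)=[CH2:4]>>N#C[C:9]1(C#N)[N:5](c2cccc(C(F)(F)F)c2)[N:3]=[N:2][CH2:4]1`. As drawn, from left to right, this step is a 1,3-dipolar cycloaddition of an azide to an alkene. Partner A is `[N-:2]=[N+:3]=[N:5]c1cccc(C(F)(F)F)c1`, which bears N2, N3 and N5, and partner B is `[CH2:4]=[C:9](C#N)C#N`, which bears C4 and C9.

The drawing fixes the atoms. N5 bears the aryl ring, which has a trifluoromethyl group at the meta position, and N2 is the terminal nitrogen of the azide. C9 carries both cyano groups, and C4 is the methylene end. Two bonds must form, N5-C9 and N2-C4. They close a ring of five atoms with N3 inside it.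

The forecaster mistook N2 for the nucleophilic end, which in an azide is the substituted nitrogen, here N5. It reasoned that the two cyano groups on C9 should pull density out of the double bond and that C4 should be the electrophilic end. The forecaster judged that N2-C4 should be the shorter bond at the transition state and that N5-C9 should be distinctly longer. The forecaster argued that N5-C9 should lag on account of the aryl group on N5 and the two cyano groups on C9. The forecaster thought that so electron-poor an alkene should narrow the orbital gap to the azide and ease the reaction. The forecaster judged that the trifluoromethyl group should work slightly against this. The forecaster concluded that the transition state should be early, given forming bonds still long and a strongly exothermic reaction.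

What has to be known before any of this can be judged? The geometry of the saddle point comes first, one new bond at a time. At the methylene end, the optimised structure has an N2-C4 distance of 1.87 Å at the transition state. The forecast of 2.15 Å for N2-C4 is 0.28 Å longer than the calculated value. At the other end of the azide, the same structure has an N5-C9 distance of 2.32 Å. The forecast of 2.55 Å for N5-C9 is 0.23 Å longer than the calculated value. What are these distances to be compared with? The finished ring carries an N5-C9 distance of 1.47 Å at the product end of the path and an N2-C4 distance of 1.47 Å.

A distance alone leaves open how much bonding is there. By bond order is meant the Wiberg bond order in the IAO basis, by charge the IAO charge, at B3LYP-D3(BJ)/def2-SVP. The saddle point has an N2-C4 bond order of 0.52 at the transition state and an N5-C9 bond order of 0.23. Inside the partners, the same structure has an N5-N3 bond order of 1.44, an N2-N3 bond order of 2.03 and a C9-C4 bond order of 1.34. How far along the path does that place each new bond? N2-C4 stands at 51% of its change in bond order, and N5-C9 stands at 24% of its change in bond order. On average the two forming bonds stand at 38% of their change in bond order. The blind forecast that the transition state would be early holds: the saddle point is early.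

Now the energies, and their terms need stating: unless the sentence names something else, read every energy as electronic energy at ωB97M-V/def2-TZVP on geometries from B3LYP-D3(BJ)/def2-SVP in the gas phase and every barrier as measured from the complex of the two partners. Each partner must be bent into its saddle-point shape, and that has a price. The electronic distortion energy of partner B at B3LYP-D3(BJ)/def2-SVP in the gas phase, 9.6 kcal/mol, is smaller than that of partner A, 22.4 kcal/mol. What comes back from the contact of the two? The answer is an electronic interaction energy of -20.7 kcal/mol between the two distorted partners at the transition state at B3LYP-D3(BJ)/def2-SVP in the gas phase.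

What does the whole step deliver? The calculation arrives at a -14.8 kcal/mol reaction energy at ωB97M-V/def2-TZVP//B3LYP-D3(BJ)/def2-SVP in the gas phase, in electronic energy, between the minima at the two ends of the path. One question remains: how high is the barrier, and does the answer depend on the method? With the saddle point and the minima on both sides kept as optimised at B3LYP-D3(BJ)/def2-SVP, the barrier in electronic energy above the complex of the two partners in the gas phase comes to 18.3 kcal/mol at B3LYP-D3(BJ)/def2-SVP, 18.1 kcal/mol at B3LYP/6-31G(d), 16.7 kcal/mol at PBE0-D3(BJ)/def2-SVP, 18.1 kcal/mol at PBE0-D3(BJ)/def2-TZVP and 23.3 kcal/mol at ωB97M-V/def2-TZVP. The blind forecast of 16.0 kcal/mol for the barrier in electronic energy above the complex of the two partners at ωB97M-V/def2-TZVP//B3LYP-D3(BJ)/def2-SVP in the gas phase lies 7.3 kcal/mol under the calculated value.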